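Look at the two reactions as drawn, the way you would read any scheme. The vinyl member is `C=C/[CH:2]=[N+:5](\C)[CH2-:8].COC(=O)OC[C:9]#[CH:6]>>C=C[C@H:2]1[N:5](C)[CH2:8][C:9](COC(=O)OC)=[CH:6]1`. The methyl member is `C/[N+:5]([CH2-:8])=[CH:2]\C.COC(=O)OC[C:9]#[CH:6]>>COC(=O)OC[C:9]1=[CH:6][C@H:2](C)[N:5](C)[CH2:8]1`. Both use the same alkyne partner, `[CH:6]#[C:9]COC(=O)OC`. Its terminal carbon is C6, and its inner carbon, C9, carries the methylene that holds the carbonate. The other partner supplies a three-atom unit of C2, N5 and C8. N5 carries a methyl group and a formal positive charge, and C8 is a bare methylene end with a formal negative charge. C2 is joined to N5 by a double bond and carries one hydrogen and the group that varies. That group is the one difference: a vinyl group in `C=C/[CH:2]=[N+:5](/[CH2-:8])C` and a methyl group in `[CH2-:8]/[N+:5](C)=[CH:2]/C`. Two bonds form, C2-C6 and C8-C9, so a five-membered ring closes. C2-N5 drops to a single bond, and C6-C9 drops to a double bond. The varied group therefore stands directly on an atom that takes on a new bond.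

The forecaster reasoned that a methyl group on C2 would disturb the ylide very little. The forecaster argued that a vinyl group would extend the conjugated system and would stabilise the separated ylide. It reasoned that C2 would turn tetrahedral in the cycloaddition and that the vinyl group would be pulled out of conjugation. The forecaster judged that this lost stabilisation would show up as an extra cost for the vinyl member. It thought that any orbital gain would be too small to repay that loss, because the alkyne should be only mildly activated. The forecaster expected the methyl member to have the lower barrier, and it guessed at the size of the gap as well.

Unless something else is named, an energy here is an electronic energy at ωB97M-V/def2-TZVP on geometries from B3LYP-D3(BJ)/def2-SVP in the gas phase and a barrier is counted from the separated molecules. On the two barriers, the blind forecast that the methyl member would have the lower barrier holds: the barrier in electronic energy above the separated molecules at ωB97M-V/def2-TZVP//B3LYP-D3(BJ)/def2-SVP in the gas phase for the methyl member, -5.3 kcal/mol, is lower than that for the vinyl member, -3.0 kcal/mol. Now the size of the gap. The blind forecast of 2.0 kcal/mol for the gap by which the methyl member would lie below the other, both barriers taken in electronic energy above the separated molecules at ωB97M-V/def2-TZVP//B3LYP-D3(BJ)/def2-SVP in the gas phase, came out 0.3 kcal/mol too small, which counts as a hit. In the calculation, the barrier in electronic energy above the separated molecules at ωB97M-V/def2-TZVP//B3LYP-D3(BJ)/def2-SVP in the gas phase of the methyl member lies 2.3 kcal/mol below that of the vinyl member. The barrier in electronic energy above the separated molecules at B3LYP-D3(BJ)/def2-SVP in the gas phase for the methyl member, -7.4 kcal/mol, is lower than that for the vinyl member, -4.6 kcal/mol.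

What do the two transition states look like, bond by bond? In each member the reacting atoms form a ring of five atoms there. The varied group stands on C2. The bond to ask about now is C2-C6, the new bond at that carbon. C2-C6 at the transition state of the vinyl member, 2.44 Å, is shorter than that bond at the transition state of the methyl member, 2.59 Å. Distance is one measure of a forming bond, and bond order is another. The bond orders are of Wiberg's kind, in the IAO basis, at B3LYP-D3(BJ)/def2-SVP. On that second measure, the share of its change in bond order that C2-C6 has made at the transition state of the methyl member, 13%, is smaller than that at the transition state of the vinyl member, 20%. The other new bond is C8-C9, at the opposite end of the three-atom unit from C2. C8-C9 at the transition state of the methyl member, 2.65 Å, is longer than that bond at the transition state of the vinyl member, 2.45 Å. Its share of bond change comes next: the share of its change in bond order that C8-C9 has made at the transition state of the methyl member, 12%, is smaller than that at the transition state of the vinyl member, 20%.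

Now each member on its own, with its two new bonds set against each other. C2-C6 at the transition state of the vinyl member, 2.44 Å, and C8-C9, 2.45 Å, are about the same, and at the transition state of the vinyl member, C8-C9 and C2-C6 are about equally far along. The methyl member gets the same check. C8-C9 at the transition state of the methyl member, 2.65 Å, is longer than C2-C6, 2.59 Å, and at the transition state of the methyl member, C2-C6 and C8-C9 are about equally far along. Placing both on the path from reactants to product, the transition state is early in both members.

Then the other end of the step: the five-membered ring on the right of each scheme, with N5 as a neutral amine nitrogen. The reaction energy in electronic energy between the separate, relaxed molecules of the two sides at ωB97M-V/def2-TZVP//B3LYP-D3(BJ)/def2-SVP in the gas phase for the methyl member, -94.5 kcal/mol, is lower than that for the vinyl member, -86.1 kcal/mol.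

Does the C8-C9 distance at the transition state go along with the barrier here?

In this pair the lower barrier in electronic energy above the separated molecules at ωB97M-V/def2-TZVP//B3LYP-D3(BJ)/def2-SVP in the gas phase goes with the longer C8-C9 distance at the transition state.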